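Exam question: in the step `C#[C:8][CH2:4][NH:1]/[CH:5]=[C:7](\N)O>>C#[C:8][C@@:7](N)(O)/[CH:5]=[NH+:1]/[CH2-:4]`, which bonds change, what correction does its barrier carry, and what margin belongs to a further step of its class?

The bonds change in a ring of five reacting atoms at the saddle point: C7, C8, C4, N1 and C5. A class here gathers steps in which the same bonds change; in this step a carbon-carbon bond forms, a carbon-carbon bond breaks, a carbon-nitrogen single bond becomes a double bond and a carbon-carbon double bond becomes a single bond; its fellow members are steps that start from one molecule, from a public data set, recomputed here. Of a structure only the changing bonds, and which of them have an atom in common, decide on membership; 9 non-hydrogen atoms is the largest member's size.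

The reactant is a neutral open-chain molecule with a secondary amine nitrogen, N1, at its centre. N1 bears one hydrogen and has two carbon neighbours. One is C4, a methylene carbon that carries the ethynyl group through that group's inner carbon, C8. The other is C5, a carbon with one hydrogen, double-bonded to C7. C7 carries an amino group and a hydroxy group.

In the step, C4-C8 breaks and C7-C8 forms, which places the ethynyl group on C7. C5-C7 drops to a single bond and N1-C5 rises to a double bond. The product is neutral overall and carries two formal charges: N1 bears a positive charge and keeps its hydrogen, and C4 is a methylene end with a negative charge. C7 is now a stereocentre with four different substituents: the ethynyl group, the amino group, the hydroxy group and C5.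

Both barriers count from the minimum at the reactant end of the path, at B3LYP-D3(BJ)/def2-SVP in the gas phase, with geometries and harmonic frequencies of that level; in this class one molecule passes through the saddle point. Vibrations keep half a quantum each even at absolute zero: the zero-point energy; its change on the way to the saddle point goes into the barrier. For this step the calculation gives 74.8 kcal/mol in electronic energy and 73.4 kcal/mol with zero-point energy: its correction is -1.4 kcal/mol. Four in five of 36 counted steps of the class show a correction from -3.6 kcal/mol to -1.4 kcal/mol, median -2.8 kcal/mol; this step's correction lies at the upper end of that range. With only the electronic barrier of a further step in hand: take off 2.8 kcal/mol, keep 1.4 kcal/mol as margin; at least four of five counted steps lay inside. For this step the median correction gives 72.0 kcal/mol, the computed barrier 73.4 kcal/mol: a gap of 1.4 kcal/mol, inside the margin.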